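Trust nothing that cannot be read off the drawing. In `O=c1o[cH:8][cH:6][cH:5][cH:7]1`, C8 sits next to the ring oxygen and C7 next to the ring carbonyl carbon, with C5 and C6 between them. In `C[C:3](C)=[CH:4]C=O`, C3 bears two methyl groups and C4 bears the aldehyde group. The step as drawn is `O=c1o[cH:8][cH:6][cH:5][cH:7]1.C[C:3](C)=[CH:4]C=O>>C[C:3]1(C)[C@H:8]2OC(=O)[C@H:7]([CH:5]=[CH:6]2)[C@@H:4]1C=O`. The step drawn here, read from left to right, is a Diels-Alder reaction of a 2-pyrone with an alkene.

Two bonds form: C7-C4 and C8-C3. C5-C6 rises to a double bond, while C7-C5, C6-C8 and C4-C3 each drop to a single bond. The ring oxygen and the ring carbonyl group stay, and in the product they bridge C8 and C7. The path taken here is the s-cis one, with the oxygen of the carbonyl group on C4 on the same side of its bond to C4 as the double bond C4-C3.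

From these structures the forecaster expected the ring oxygen to push electron density toward C8, and so mistook C8 for the nucleophilic end of the diene, which in this pyrone is C7. The forecaster also expected the aldehyde group to pull density from C4 and leave C3 the electrophilic end, and on that view of C8 this pairing alone would favour C8-C3. The forecaster reasoned that the two methyl groups on C3 would press against the ring and its oxygen. The forecaster judged that this cost would outweigh the pairing and that C7-C4 would change before C8-C3. The forecaster expected a single transition state, no intermediate and a path in one stage. The forecaster pictured a central transition state. The forecaster reasoned that the ring would be a reluctant diene and that the methyl groups would block C3, and these two points should set the barrier.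

Now to the test. Energies are given in electronic energy at B3LYP-D3(BJ)/def2-SVP in the gas phase and a barrier is counted from the complex of the two partners, unless something else is named. By bond order is meant the Wiberg bond order in the IAO basis.

How far apart are C7 and C4, and C8 and C3, at a point near the start? The point at 4% of the stretch of the path in which the bonds change has an electronic energy at B3LYP-D3(BJ)/def2-SVP in the gas phase of 13.0 kcal/mol above the complex of the two partners, with 2.72 Å for C7-C4 (bond order 0.05), 2.56 Å for C8-C3 (0.07).

Where does the transition state lie? The transition state comes at 45% of the stretch of the path in which the bonds change.

Is it early, central or late by the bond orders? The blind forecast that the transition state would be central holds: at the transition state the two forming bonds stand, on average, at 42% of their change in bond order; under 40% counts as early and over 60% as late, so it is central; the per cent of the stretch measures something else, the place on the way.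

Which of the two forming bonds has gone further there? C8-C3 is further along than C7-C4 at the transition state.

And where is each bond half changed? C8-C3 is half changed at 45% of the stretch of the path in which the bonds change, and C7-C4 is half changed at 58% of that stretch.

Does one of the two bonds change before the other? The blind forecast that C7-C4 would change before C8-C3 along the path has the numbers leaning against it: they put C8-C3 ahead, though not by enough on every measure for a firm call.

On the number of stages: the forecast that the path would run in one stage holds: along the path the bonds change in one stage.

How high is the climb to the transition state? The climb comes out as a 27.8 kcal/mol barrier in electronic energy above the complex of the two partners at ωB97M-V/def2-TZVP//B3LYP-D3(BJ)/def2-SVP in the gas phase. The path's own figure is a 26.6 kcal/mol barrier in electronic energy above the complex of the two partners at B3LYP-D3(BJ)/def2-SVP in the gas phase. The blind forecast of 23.0 kcal/mol for the barrier in electronic energy above the complex of the two partners at B3LYP-D3(BJ)/def2-SVP in the gas phase came out 3.6 kcal/mol too low.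

And how short are C7-C4 and C8-C3 at the close of the stretch? The point at 99% of the stretch of the path in which the bonds change has an electronic energy at B3LYP-D3(BJ)/def2-SVP in the gas phase of 1.6 kcal/mol below the complex of the two partners, with 1.69 Å for C7-C4 (bond order 0.86), 1.57 Å for C8-C3 (0.93). From the point at 99% of that stretch the energy has 7.1 kcal/mol yet to fall to the minimum at the product end of the path. The step as a whole has a reaction energy that comes to -8.7 kcal/mol in electronic energy between the minima at the two ends of the path at B3LYP-D3(BJ)/def2-SVP in the gas phase. B3LYP-D3(BJ)/def2-SVP puts this step's reaction energy too high: on the same geometries ωB97M-V/def2-TZVP gives -18.4 kcal/mol.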